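The bonds to be broken in `O=[C:1]1[CH2:4][CH:9]=[C:6](c2ccccc2F)[CH2:8][O:2]1>>O=[C:1]=[O:2].Fc1ccccc1[C:6]([CH:9]=[CH2:4])=[CH2:8]` are two, C4-C1 and C8-O2, and no bond forms between atoms that were unconnected in the reactant. Both of them belong to one ring, the six-membered lactone ring, whose members in order are C1, C4, C9, C6, C8 and O2. Cutting a ring at two places leaves two fragments. One fragment holds C1 with its carbonyl oxygen and O2; the other holds the four-carbon chain C4, C9, C6, C8.

Each fragment has to settle its valences. C1 starts with a double bond to the carbonyl oxygen and single bonds to O2 and C4. When C4-C1 and C8-O2 break, O2-C1 rises to a double bond, and this fragment is carbon dioxide, `O=C=O`. At the two ends of the chain stand the methylene groups C4 and C8, each left one bond short, and between them lies the drawn double bond of C9 and C6. C9-C6 drops to a single bond, while C4-C9 rises to a double bond and C6-C8 rises to a double bond. The chain is then the diene `[CH2:4]=[CH:9][C:6](=[CH2:8])c1ccccc1F`, with a double bond at each end. C9 keeps its one hydrogen, and C4 and C8 keep their two each, so no hydrogen moves anywhere in the step. The fluorophenyl group stands on C6 in reactant and product alike, with its fluorine ortho to that attachment, and no bond of the fluorophenyl ring changes.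

How high is the barrier to this reorganisation?

Energies are electronic, at B3LYP-D3(BJ)/def2-SVP; the barrier is counted from the minimum at the reactant end of the path; each number in a solvent rests on single points at the gas-phase geometries and is set against the gas phase; 0.5 kcal/mol or less counts as about the same. The calculation finds a barrier of 41.4 kcal/mol in the gas phase for the step. The conductor-like model lowers the barrier by 1.8 kcal/mol in acetonitrile and lowers it by 0.9 kcal/mol in toluene. SMD lowers the barrier by 1.4 kcal/mol in acetonitrile and lowers it by 0.4 kcal/mol in toluene: the second counts as about the same as in the gas phase. Which of the two continuum models is used, the conductor-like one or SMD, moves the barrier by no more than 0.5 kcal/mol for either solvent. The charges are IAO charges. The labelled atoms are the five carbons C1, C4, C9, C6 and C8 and the ring oxygen O2 as drawn, and at them C4-C1 and C8-O2 break, C4-C9, C6-C8 and O2-C1 rise to double bonds and C9-C6 drops to a single bond. At the transition state the labelled atoms bear about as much charge, signs aside, as at the reactant end of the path. Take 100 steps computed alike whose labelled atoms bear about as much charge, signs aside, at the transition state: acetonitrile in the conductor-like model lowers the barrier in 55 of them, leaves it about the same in 33 and raises it in 12; this step is among the 55 with the lower barrier; in SMD acetonitrile lowers this step's barrier.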